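`c1coc(/[C:4]([CH3:6])=[CH:7]/[CH:3]=[O:9])c1`

Which groups sit on or next to the reacting atoms? A methyl group, with C6 as its carbon, sits on C4, and C4 also bears a furan ring through the ring carbon next to the ring oxygen. An aldehyde group, C3 with its oxygen O9, sits on C7. The reaction as drawn is `c1coc(/[C:4]([CH3:6])=[CH:7]/[CH:3]=[O:9])c1>>c1coc([C:4](=[CH2:6])/[CH:7]=[CH:3]\[OH:9])c1`.

As drawn, from left to right, this step is a [1,5] sigmatropic shift of hydrogen from a methyl group, cis to the carbonyl group, to the oxygen of an enone or enal, giving a dienol.

What is each molecule? On the left stands `[CH3:6]/[C:4](=[CH:7]\[CH:3]=[O:9])c1ccco1`, an enal with a double bond between C4 and C7 and a second one between C3 and O9. On the right stands `[CH2:6]=[C:4](/[CH:7]=[CH:3]\[OH:9])c1ccco1`, a dienol in which O9 carries the former H6 as a hydroxyl group on C3, and C6 is a methylene end.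

Which bonds are new on the product side, and which are gone? H6-O9 forms. H6-C6 breaks. No other atom gains or loses a partner.

What becomes of the bonds between the heavy atoms? C6-C4 rises to a double bond, and C7-C3 rises to a double bond. C4-C7 drops to a single bond, and C3-O9 drops to a single bond.

How is the new C7-C3 double bond drawn? C4 and O9 stand cis across it. Neither side of the drawing carries a formal charge.

Energies, geometries and harmonic frequencies alike come from B3LYP-D3(BJ)/def2-SVP, gas phase; the class is one in which one molecule becomes another; a reaction energy here is the product side's energy less the reactant side's, taken between the reactant and the product, each at its lowest located minimum; free energies are for ideal gases at 298.15 K, each species at 1 atm. This step's reaction energy is 12.6 kcal/mol in electronic energy and 13.8 kcal/mol in free energy: a correction of +1.2 kcal/mol. By itself the entropy term is +0.7 kcal/mol: no molecule is gained or lost, so little free motion is traded for vibration or back; the rest of the correction, +0.5 kcal/mol, is zero-point energy and thermal enthalpy. Leaving the class aside and counting all 14,077 computed steps in which one molecule becomes another, none larger than 26 non-hydrogen atoms, the corrections have their median at 0.0 kcal/mol; -1.7 kcal/mol to +2.8 kcal/mol holds four in five; for a step whose class is not counted, that gives: the electronic reaction energy as it stands, margin 2.8 kcal/mol. Narrowed to this class (153 counted steps) the median correction is +1.3 kcal/mol and four in five fall between +0.9 kcal/mol and +1.9 kcal/mol; this step lies inside that range. The class's rule gives a further step's reaction energy in free energy as its electronic reaction energy plus 1.3 kcal/mol, give or take 0.6 kcal/mol, as far as that range reaches from the median; what the margin covers is the correction's spread, not the error of a reaction energy. This step by the coarser rule: 12.6 kcal/mol unchanged, against 13.8 kcal/mol from the calculation, a gap of 1.2 kcal/mol, inside that rule's margin of 2.8 kcal/mol. The class's rule yields 12.6 kcal/mol plus 1.3 kcal/mol, that is 13.9 kcal/mol, and leaves 0.1 kcal/mol to the computed 13.8 kcal/mol: inside the class's margin of 0.6 kcal/mol; on this step the class's rule is the closer of the two.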